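`C=N[CH:6]([O:7]C[C:9](N)=[CH2:3])[CH3:1]`

Let us start with the bonds. C3-H1 forms and C9-O7 forms, while H1-C1 breaks and O7-C6 breaks. We draw the reactant `C=N[CH:6]([O:7]C[C:9](N)=[CH2:3])[CH3:1]` on the left of the board. C6 carries the imine nitrogen, the methyl carbon C1 and the ether oxygen O7. From O7 a methylene group leads on to C9, and C9 bears the amino group and the terminal methylene C3.

Now we follow the atoms round. H1 leaves C1 and lands on C3, which turns C3 into a methyl group. O7 lets go of C6 and attaches to C9, so a three-membered ring closes from O7, C9 and the methylene between them. C6-C1 rises to a double bond, and C9-C3 drops to a single bond. What falls out is `C=N[CH:6]=[CH2:1]` on one side and `N[C:9]1([CH3:3])C[O:7]1` on the other. At the saddle point the reacting atoms C1, H1, C3, C9, O7 and C6 form a ring of six atoms.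

The saddle point and the minima on both sides of it are optimised at B3LYP-D3(BJ)/def2-SVP; the other levels are single points on those geometries. Before we write any energy, the convention: what follows is electronic energy at B3LYP-D3(BJ)/def2-SVP in the gas phase wherever nothing else is named, with each barrier counted from the minimum at the reactant end of the path.

What is open, then? How high is the barrier for this step, and what does the number do when we go from the level of the geometries to each of the other two?

We take the shifts before the barriers. With the dispersion term left off, in electronic energy in the gas phase, the change from B3LYP-D3(BJ)/def2-SVP to B3LYP/def2-SVP//B3LYP-D3(BJ)/def2-SVP moves the barrier, counted from the minimum at the reactant end of the path, by 1.0 kcal/mol, which counts as about the same. For the third level, in electronic energy in the gas phase, the change from B3LYP-D3(BJ)/def2-SVP to M06-2X/def2-TZVP//B3LYP-D3(BJ)/def2-SVP raises the barrier, counted from the minimum at the reactant end of the path, by 11.2 kcal/mol.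

Now the barriers themselves go on the board, in the same order of levels: on the geometries optimised at B3LYP-D3(BJ)/def2-SVP, the saddle point's and those of the minima on both sides, the barrier in electronic energy above the minimum at the reactant end of the path in the gas phase comes to 68.2 kcal/mol at B3LYP-D3(BJ)/def2-SVP, 69.2 kcal/mol at B3LYP/def2-SVP and 79.5 kcal/mol at M06-2X/def2-TZVP.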